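`Cl[C:8]#[N+:1][O-:7].COC(=O)[C:6]1=[CH:4]C(=O)C=CC1=O>>COC(=O)[C@:6]12C(=O)C=CC(=O)[C@H:4]1[C:8](Cl)=[N:1][O:7]2`

`Cl[C:8]#[N+:1][O-:7].O=C1C=CC(=O)[CH:4]=[C:6]1Cl>>O=C1C=CC(=O)[C@@H:4]2[C:8](Cl)=[N:1][O:7][C@:6]12Cl`

As drawn, from left to right, either reaction is a 1,3-dipolar cycloaddition of a nitrile oxide to an alkene.

The two structures differ at one position: C6 of the ring carries a methoxycarbonyl group in the methoxycarbonyl member and a chlorine atom in the chloro member. The other partner is the same in both, a nitrile oxide whose carbon C8 bears a chlorine atom and is triply bonded to N1; N1 carries a formal positive charge and is bonded to O7, which carries a formal negative charge. The ring partner in each member is a benzoquinone: a six-membered ring of carbon atoms with two ketone carbonyl groups opposite each other and two carbon-carbon double bonds. One of these double bonds, C4-C6, is the reacting one; C4 bears a hydrogen atom and C6 bears the varied group. The other double bond of the ring stays as it is in the drawing. In both members two bonds form, C8-C4 and O7-C6, and no bond breaks. C4-C6 drops to a single bond, and the triple bond C8-N1 drops to a double bond. The varied group stands directly on C6, an atom that gains a bond. The product of each member holds two fused rings: a five-membered ring of C4, C8, N1, O7 and C6 is joined to the six-membered ring at C4 and C6. C8 keeps its chlorine atom and C4 its hydrogen atom, and C6 holds O7 and the varied group.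

The barriers are told in electronic energy, in the gas phase; the zero of both barriers is the separated molecules; each structure is the one optimised at B3LYP-D3(BJ)/def2-SVP, whatever the level of its energy; gaps of 1.0 kcal/mol or less are left uncalled.

At M06-2X/def2-TZVP, the methoxycarbonyl member has a barrier of 7.6 kcal/mol and the chloro member one of 10.4 kcal/mol; the methoxycarbonyl member's is the lower by 2.8 kcal/mol.

The barriers at ωB97M-V/def2-TZVP are 4.1 kcal/mol for the methoxycarbonyl member and 6.8 kcal/mol for the chloro member: the two lie 2.7 kcal/mol apart, and the methoxycarbonyl member has the lower barrier.

The change from M06-2X/def2-TZVP to ωB97M-V/def2-TZVP moves the methoxycarbonyl member's barrier by -3.5 kcal/mol and the chloro member's by -3.6 kcal/mol; taken as the chloro member's barrier less the methoxycarbonyl member's, the gap is +2.8 kcal/mol at M06-2X/def2-TZVP and +2.7 kcal/mol at ωB97M-V/def2-TZVP, a move of 0.1 kcal/mol.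

Across 865 counted pairs of 961 reactions in this class, a single barrier moves by a median of 3.1 kcal/mol, the gap of a pair by a median of 0.2 kcal/mol, signs left aside; eight of ten gaps keep within 0.6 kcal/mol; among the 479 pairs with a called gap at M06-2X/def2-TZVP the order is the same at ωB97M-V/def2-TZVP for 462, the other way round for none and too close to call for 17; this pair is one of those counted.

Should a further pair of this class come up, the gap at ωB97M-V/def2-TZVP is estimated as the gap at M06-2X/def2-TZVP, plus or minus 0.6 kcal/mol in eight cases of ten; a barrier by itself moves by 3.1 kcal/mol in the median, at least twice as far as a gap (0.2 kcal/mol); the 0.6 kcal/mol comes from the spread of the gaps' moves and holds nothing of the error of either level.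

Here the gap moves by 0.1 kcal/mol and so lies within the 0.6 kcal/mol that eight of ten keep; the pair's order holds: the methoxycarbonyl member has the lower barrier at M06-2X/def2-TZVP and at ωB97M-V/def2-TZVP.

How often such an estimate holds was counted on some computed cases of the class; for further cases it may hold less often.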